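`C[S:6]C.COC[CH2:3][Br:1]`

The sulfur atom S6 of `C[S:6]C` carries two methyl groups and nothing else. In `COC[CH2:3][Br:1]`, carbon C3 carries the bromine atom Br1 and stands next to a methylene group, which in turn bears a methoxy group. The reaction as drawn is `C[S:6]C.COC[CH2:3][Br:1]>>COC[CH2:3][S+:6](C)C.[Br-:1]`. As drawn, from left to right, this step is a bimolecular alkylation of a sulfide by an alkyl halide to a sulfonium salt. The bond S6-C3 forms and the bond C3-Br1 breaks. Both reactants are neutral as drawn, whereas the products carry a formal positive charge on S6 and a formal negative charge on Br1. In the sulfonium product, S6 bears three carbon substituents: the two methyl groups and C3.

This step passes through one saddle point, and its barrier can be quoted as several different numbers, all of them correct. How high is the barrier in bare electronic energy? What does each further kind of energy place beside that value? And where does the step end?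

What follows is electronic energy at ωB97M-V/def2-TZVP on geometries from B3LYP-D3(BJ)/ma-def2-SVP (with p functions on hydrogen) in a conductor-like polarizable continuum model of acetonitrile wherever nothing else is named, with each barrier counted from the separated molecules; the geometries were optimised in that medium too. For the bare electronic energy, the step faces a barrier in electronic energy above the separated molecules at ωB97M-V/def2-TZVP//B3LYP-D3(BJ)/ma-def2-SVP (with p functions on hydrogen) in a conductor-like polarizable continuum model of acetonitrile that comes to 18.5 kcal/mol.

Zero-point energy is the first term to enter, and going from electronic energy to electronic energy with zero-point energy at B3LYP-D3(BJ)/ma-def2-SVP (with p functions on hydrogen) in a conductor-like polarizable continuum model of acetonitrile moves the barrier, counted from the separated molecules, by 0.1 kcal/mol, which counts as about the same. The calculation then places the saddle point at a barrier in electronic energy with zero-point energy above the separated molecules at ωB97M-V/def2-TZVP//B3LYP-D3(BJ)/ma-def2-SVP (with p functions on hydrogen) in a conductor-like polarizable continuum model of acetonitrile that comes to 18.6 kcal/mol. Enthalpy comes next, with a barrier in enthalpy above the separated molecules at ωB97M-V/def2-TZVP//B3LYP-D3(BJ)/ma-def2-SVP (with p functions on hydrogen) in a conductor-like polarizable continuum model of acetonitrile that comes to 18.9 kcal/mol. Here, going from electronic energy to enthalpy at B3LYP-D3(BJ)/ma-def2-SVP (with p functions on hydrogen) in a conductor-like polarizable continuum model of acetonitrile moves the barrier, counted from the separated molecules, by 0.4 kcal/mol, which counts as about the same.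

The step from enthalpy to free energy is the next one to take. The harmonic treatment yields a barrier in free energy (harmonic, 1 atm) above the separated molecules at ωB97M-V/def2-TZVP//B3LYP-D3(BJ)/ma-def2-SVP (with p functions on hydrogen) in a conductor-like polarizable continuum model of acetonitrile that comes to 28.4 kcal/mol. For the same saddle point, going from electronic energy to free energy (harmonic, 1 atm) at B3LYP-D3(BJ)/ma-def2-SVP (with p functions on hydrogen) in a conductor-like polarizable continuum model of acetonitrile raises the barrier, counted from the separated molecules, by 9.9 kcal/mol.

The treatment of low modes after Grimme gives each vibration an entropy between that of a harmonic oscillator and that of a free rotor, closer to the rotor the softer the vibration, while zero-point energy and enthalpy stay harmonic. With this treatment the step shows a barrier in free energy (low modes after Grimme, 1 atm) above the separated molecules at ωB97M-V/def2-TZVP//B3LYP-D3(BJ)/ma-def2-SVP (with p functions on hydrogen) in a conductor-like polarizable continuum model of acetonitrile that comes to 29.8 kcal/mol. The corresponding shift is also available: going from electronic energy to free energy (low modes after Grimme, 1 atm) at B3LYP-D3(BJ)/ma-def2-SVP (with p functions on hydrogen) in a conductor-like polarizable continuum model of acetonitrile raises the barrier, counted from the separated molecules, by 11.3 kcal/mol.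

The standard state is the remaining choice. For the harmonic vibrations, the calculation arrives at a barrier in free energy (harmonic, 1 M) above the separated molecules at ωB97M-V/def2-TZVP//B3LYP-D3(BJ)/ma-def2-SVP (with p functions on hydrogen) in a conductor-like polarizable continuum model of acetonitrile that comes to 26.5 kcal/mol, and going from electronic energy to free energy (harmonic, 1 M) at B3LYP-D3(BJ)/ma-def2-SVP (with p functions on hydrogen) in a conductor-like polarizable continuum model of acetonitrile raises the barrier, counted from the separated molecules, by 8.0 kcal/mol. For the low modes after Grimme, it arrives at a barrier in free energy (low modes after Grimme, 1 M) above the separated molecules at ωB97M-V/def2-TZVP//B3LYP-D3(BJ)/ma-def2-SVP (with p functions on hydrogen) in a conductor-like polarizable continuum model of acetonitrile that comes to 28.0 kcal/mol, and going from electronic energy to free energy (low modes after Grimme, 1 M) at B3LYP-D3(BJ)/ma-def2-SVP (with p functions on hydrogen) in a conductor-like polarizable continuum model of acetonitrile raises the barrier, counted from the separated molecules, by 9.5 kcal/mol.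

The step has a -11.0 kcal/mol reaction energy in electronic energy between the minima at the two ends of the path at ωB97M-V/def2-TZVP//B3LYP-D3(BJ)/ma-def2-SVP (with p functions on hydrogen) in a conductor-like polarizable continuum model of acetonitrile. The calculation also has a -11.0 kcal/mol reaction energy in electronic energy between the minima at the two ends of the path at B3LYP-D3(BJ)/ma-def2-SVP (with p functions on hydrogen) in a conductor-like polarizable continuum model of acetonitrile.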